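The 3-chlorophenyl member: `Clc1cccc([N:7]=[N+:9]=[N-:2])c1.C[C:8]#[C:3]Br>>C[c:8]1[n:7](-c2cccc(Cl)c2)[n:9][n:2][c:3]1Br`. The tert-butyl member: `CC(C)(C)[N:7]=[N+:9]=[N-:2].C[C:8]#[C:3]Br>>CC(C)(C)[n:7]1[n:9][n:2][c:3](Br)[c:8]1C`.

One class holds both reactions shown: taken from left to right as drawn, either one is a 1,3-dipolar cycloaddition of an azide to an alkyne.

What stays the same in the 3-chlorophenyl member and the tert-butyl member: the left-hand side holds one azide, a chain N7, N9, N2, and one alkyne, with C8 triple-bonded to C3, a methyl group on C8 and bromine on C3. The alkyne is the identical molecule in both. The right-hand side of each is a single molecule, built on a five-membered ring running N7, N9, N2, C3, C8 and back to N7. Two bonds are new there: N7-C8 and N2-C3 form, in both members alike. No connection between atoms is gone, but the alkyne's triple bond and the azide's chain of double bonds are, as drawn; those atoms now stand in the ring.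

The one group changed is the substituent on N7. In the 3-chlorophenyl member it is a benzene ring joined to N7 through a ring carbon, with chlorine two ring bonds from that carbon. In the tert-butyl member it is a carbon carrying three methyl groups, joined to N7. On both sides of each reaction the group sits directly on N7, itself an atom of the new N7-C8 bond. The chlorine is further off.

The four reaction energies are electronic energies, computed at B3LYP-D3(BJ)/def2-SVP; which member has the lower, that is the more negative, reaction energy is said only for differences above 1.0 kcal/mol; reactants and products keep their gas-phase structures, and the solvent model is applied to these in a single-point calculation; right-hand side less left-hand side, taken between the separate, relaxed molecules of the two sides: that is either member's reaction energy.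

Taken in the gas phase, the reaction energy is -72.1 kcal/mol in the 3-chlorophenyl member's case and -73.6 kcal/mol in the tert-butyl member's: a difference of 1.5 kcal/mol, and the tert-butyl member lies lower.

In a conductor-like polarizable continuum model of acetonitrile the 3-chlorophenyl member shows a reaction energy of -74.3 kcal/mol, the tert-butyl member one of -76.0 kcal/mol; the two differ by 1.7 kcal/mol, with the tert-butyl member the lower.

The difference, the tert-butyl member's reaction energy less the 3-chlorophenyl member's, is what a formal exchange would cost or give: the tert-butyl member's reaction forwards together with the 3-chlorophenyl member's backwards.

The shifts from the gas phase to the conductor-like model of acetonitrile are -2.2 kcal/mol (the 3-chlorophenyl member) and -2.4 kcal/mol (the tert-butyl member); the difference was -1.5 kcal/mol and becomes -1.7 kcal/mol: a change of 0.2 kcal/mol.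

For 420 pairs from 327 reactions of the class, a reaction energy shifts by 1.2 kcal/mol in the median, a difference by 0.4 kcal/mol (sizes only); eight in ten differences change by 1.0 kcal/mol at most; 264 pairs can be ranked in the gas phase, and in the conductor-like model of acetonitrile the ranking is unchanged in 215, reversed in 1 and lost, as too close, in 48; this pair was itself counted.

For a pair of the class that was not counted, carry the difference in the gas phase over unchanged; eight times out of ten the difference in the conductor-like model of acetonitrile lies within 1.0 kcal/mol of that; the lower member stays the lower in 215 of 264 pairs that can be ranked; the 0.4 kcal/mol of a difference compares with 1.2 kcal/mol for a reaction energy on its own: at least double; what is measured is the change of medium, not the error of the continuum model.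

This pair: a change of 0.2 kcal/mol in the difference, within the 1.0 kcal/mol that covers eight pairs in ten; the ranking is the same both times: the tert-butyl member lies lower in the gas phase and in the conductor-like model of acetonitrile.

How often such an estimate holds was counted on some computed cases of the class; for further cases it may hold less often.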